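In `C[C:5](/[CH:9]=[N:6]/c1ccc(-c2ccccn2)cc1)=[N+:7]=[N-:1]>>C[c:5]1[cH:9][n:6](-c2ccc(-c3ccccn3)cc2)[n:1][n:7]1`, the bond to be made is N6-N1, and the bonds that give up bond order are N6-C9 and N7-N1, which both stay in place as links between their atoms. As drawn, from left to right, this step is a ring closure of an alpha-diazoimine to a 1,2,3-triazole.

What does the reactant look like? It is the open chain `C[C:5](/[CH:9]=[N:6]/c1ccc(-c2ccccn2)cc1)=[N+:7]=[N-:1]`. C5 is doubly bonded to N7, and N7 is doubly bonded to the terminal N1. As drawn, N7 has the formal positive charge and N1 the formal negative charge. C5 also has a single bond to C9, and C9 has a double bond to N6, which makes N6 the imine nitrogen.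

Which groups sit at these atoms? C5 carries a methyl group. C9 carries one hydrogen. N6 carries a phenyl ring, and the position of that ring opposite N6 holds a pyridine ring, joined through the carbon next to the pyridine nitrogen. N7 and N1 carry no group at all.

What does the product look like? It is `C[c:5]1[cH:9][n:6](-c2ccc(-c3ccccn3)cc2)[n:1][n:7]1`, a triazole with a five-membered ring. Going round that ring from C5, the atoms are C9, N6, N1 and N7, and then C5 again. The methyl group stays on C5, the hydrogen on C9, and the phenyl ring with its pyridine ring on N6, which now stands directly beside C9 and N1 in the ring. The three nitrogens lie in an unbroken row, N6, N1, N7.

How do the bonds differ between the two drawings? N6-N1 forms, and this new bond closes the ring. With the ring drawn in alternating single and double bonds, N6-C9 and C5-N7 drop to single bonds and C9-C5 gains double-bond character. N7-N1 remains a link in the ring, now between two ring nitrogens.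

Where on the path from the open chain to the triazole does the saddle point stand, and where does this step stand among its like?

How far a bond has come means the share that it has made of its change in Wiberg bond order between the path's two ends; energies are electronic, at B3LYP-D3(BJ)/def2-SVP, in the gas phase, counted from the minimum at the reactant end of the path. The barrier comes to 6.6 kcal/mol, the reaction energy to -21.0 kcal/mol. At the saddle point N6-N1 measures 2.30 Å (bond order 0.29). 19%: so far the forming bond has come at the saddle point; over 54 steps of the class, computed alike, the median is 20%, and the middle eight tenths run from 16% to 23%: this step lies inside that span. Of these steps the half with a reaction energy of -22.4 kcal/mol or under has its saddle points at a median of 19%, the other half at 21%: in this class the bonds have come less far at the saddle points of the more downhill steps; this step is of the less downhill half. Three classes, computed alike and ordered by their median reaction energies, each with that median and, behind it, the median of how far the bonds have come at its saddle points: a 1,3-dipolar cycloaddition of an azomethine ylide to an alkyne, 123 steps: -67.2 kcal/mol, 21%; this step's class, 54 steps: -22.4 kcal/mol, 20%; a [1,5]-sigmatropic hydrogen shift, 508 steps: -3.4 kcal/mol, 49%.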